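`C[C@H:3]([O:5]N)[C@H:9](C)[NH2:1]`

One group is changed and nothing else: C9 carries a hydrogen in `C[C@H](N)[C@H](C)ON` and a hydroxy group in `C[C@H](ON)[C@](C)(N)O`. The step itself is drawn alike for both, `C[C@H:3]([O:5]N)[C@H:9](C)[NH2:1]>>C[C@@H:3]([NH2:1])[C@@H:9](C)[O:5]N` and `C[C@H:3]([O:5]N)[C@@:9](C)(O)[NH2:1]>>C[C@@H:3]([NH2:1])[C@:9](C)(O)[O:5]N`. The amino nitrogen N1 and the aminooxy oxygen O5 trade places on two neighbouring carbons. C3-N1 and C9-O5 form, C3-O5 and C9-N1 break, and the reacting atoms make a ring of four at the transition state. The changed group stands directly on C9, an atom that receives one bond and gives up another.

What has to be known? How high is each barrier? Which bonds at C9 respond to the new group, and do those at C3 respond as well? Where does the charge sit?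

An energy needs its convention: unless something else is named, an energy here is an electronic energy at ωB97M-V/def2-TZVP on geometries from B3LYP-D3(BJ)/def2-SVP in the gas phase, and a barrier is counted from the minimum at the reactant end of the path. On the barriers, going from the hydrogen member to the hydroxy member raises the barrier in electronic energy above the minimum at the reactant end of the path at ωB97M-V/def2-TZVP//B3LYP-D3(BJ)/def2-SVP in the gas phase by 6.8 kcal/mol, from 80.0 kcal/mol to 86.8 kcal/mol.

Now the two transition states, bond by bond. A word on terms: by bond order is meant the Wiberg bond order in the IAO basis, by charge the IAO charge, at B3LYP-D3(BJ)/def2-SVP. The hydroxy group stands on C9. The bond to ask about next is C9-N1, which breaks there. In the optimised structures, C9-N1 at the transition state of the hydroxy member, 1.76 Å, is longer than that bond at the transition state of the hydrogen member, 1.63 Å. What of the charge on that carbon? By the computed charges, the charge on C9 at the transition state of the hydrogen member, 0.08 e, is more negative than that at the transition state of the hydroxy member, 0.40 e. For the departing nitrogen, the charge on N1 at the transition state of the hydrogen member, -0.39 e, is more positive than that at the transition state of the hydroxy member, -0.49 e.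

How does the nitrogen arrive at the other carbon? There, C3-N1 at the transition state of the hydrogen member, 1.63 Å, is shorter than that bond at the transition state of the hydroxy member, 1.69 Å. What stays unmoved by the change? According to the calculation, the two members are about the same in the C9-O5 distance and the charge on C3, all at the transition state.

Which bond has come furthest within each member? For the hydrogen member, C3-O5 is further along than C3-N1 at the transition state of the hydrogen member, and at the transition state of the hydrogen member, C9-O5 is less advanced than C9-N1. For the hydroxy member, at the transition state of the hydroxy member, C3-O5 is further along than C3-N1, and C9-N1 is further along than C9-O5 at the transition state of the hydroxy member. As to the place on the path, the transition state is central in both members.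

How evenly is the oxygen held between its two carbons? In the hydrogen member, C9-O5 at the transition state of the hydrogen member, 2.34 Å, and C3-O5, 2.34 Å, are about the same. In the hydroxy member, C3-O5 at the transition state of the hydroxy member, 2.20 Å, is shorter than C9-O5, 2.37 Å.

Where does each step end? Computed end to end, the reaction energy in electronic energy between the minima at the two ends of the path at ωB97M-V/def2-TZVP//B3LYP-D3(BJ)/def2-SVP in the gas phase for the hydroxy member, -2.5 kcal/mol, is lower than that for the hydrogen member, 0.0 kcal/mol.

Which distance at the transition state goes with the lower barrier?

In this pair the lower barrier in electronic energy above the minimum at the reactant end of the path at ωB97M-V/def2-TZVP//B3LYP-D3(BJ)/def2-SVP in the gas phase goes with the longer C3-O5 distance at the transition state.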